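`C=[C:2]([CH:6]=O)/[C:3](N)=[N:9]/N`

Two bonds carry this step: C6-N9 forms and C2-C6 breaks. Read from the labelled reaction `C=[C:2]([CH:6]=O)/[C:3](N)=[N:9]/N>>C=[C:2]=[C:3](N)[N:9](N)[CH:6]=O`, the formyl carbon C6 leaves C2 and ends up on N9. In the reactant `C=[C:2]([CH:6]=O)/[C:3](N)=[N:9]/N` the atom C2 holds a methylene end, the formyl group and C3, and C3 holds an amino group and is doubly bonded to N9, which itself bears an amino group. In the product `C=[C:2]=[C:3](N)[N:9](N)[CH:6]=O` the drawing has changed around these atoms as well. C3-C2 rises to a double bond, and C3-N9 drops to a single bond. C2 then stands between two double bonds, and N9 bears the formyl group.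

What does the saddle point look like? The reacting atoms C2, C3, N9 and C6 form a ring of four atoms there. The saddle point and the minima on both sides of it were optimised at B3LYP-D3(BJ)/def2-SVP, and every other level named below is a single point on those geometries.

A sceptic now has several things to ask. How high is the climb at the level of the geometries? What do the other two levels make of the same climb? How many kilocalories per mole lie between the reactant end and the product end of the path? Before any answer, the convention has to be fixed: unless something else is named, an energy here is an electronic energy at B3LYP-D3(BJ)/def2-SVP in the gas phase, and a barrier is counted from the minimum at the reactant end of the path.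

The barrier comes first. The calculation finds that, with the saddle point and the minima on both sides kept as optimised at B3LYP-D3(BJ)/def2-SVP, the barrier in electronic energy above the minimum at the reactant end of the path in the gas phase comes to 49.9 kcal/mol at B3LYP-D3(BJ)/def2-SVP, 52.7 kcal/mol at M06-2X/def2-TZVP and 51.4 kcal/mol at ωB97M-V/def2-TZVP.

Next the two ends of the path. The geometry's own level yields a reaction energy in electronic energy between the minima at the two ends of the path at B3LYP-D3(BJ)/def2-SVP in the gas phase that comes to 17.0 kcal/mol. The second level returns a reaction energy in electronic energy between the minima at the two ends of the path at M06-2X/def2-TZVP//B3LYP-D3(BJ)/def2-SVP in the gas phase that comes to 16.7 kcal/mol. From the third level comes a reaction energy in electronic energy between the minima at the two ends of the path at ωB97M-V/def2-TZVP//B3LYP-D3(BJ)/def2-SVP in the gas phase that comes to 17.7 kcal/mol.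

What remains to be known is how the barrier moves from level to level, in the same order. Set against B3LYP-D3(BJ)/def2-SVP, M06-2X/def2-TZVP//B3LYP-D3(BJ)/def2-SVP raises the barrier, counted from the minimum at the reactant end of the path, by 2.8 kcal/mol, both in electronic energy in the gas phase. Set against B3LYP-D3(BJ)/def2-SVP, ωB97M-V/def2-TZVP//B3LYP-D3(BJ)/def2-SVP raises the barrier, counted from the minimum at the reactant end of the path, by 1.5 kcal/mol, both in electronic energy in the gas phase.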